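Let us put the step on the board: `C/C(=[C-:8]\N)[N@H+:2](N)[CH:1](C)C>>C/C(=[C:8](\N)[CH:1](C)C)[NH:2]N`.

The first thing the forecaster thought was that this would be a migration of the isopropyl carbon C1 from N2 to C8. We can read the drawing alongside that thought. On the left, C1 is bonded to N2, which carries the formal positive charge, a hydrogen and an amino group. C8 carries the formal negative charge and an amino group of its own. A double bond ties C8 to the carbon that bears N2 and a methyl group. On the right, C1 is bonded to C8 and neither N2 nor C8 carries a formal charge. N2 and C8 hang on one carbon, so the isopropyl carbon travels between two neighbours of that carbon. C1-C8 forms and C1-N2 breaks in the same step.

The forecaster pictured a charge-separated reactant collapsing into a neutral molecule. It reasoned that this collapse should release a great deal of energy. It also thought that a concerted shift of this kind would be orbitally disfavoured. The forecaster argued that the bridged passage over the central carbon would cost energy as well. On the other side, it expected the two methyl groups to help a cation-like C1. The forecaster supposed that the amino groups should spread the charges being neutralised, but this is probably mistaken, as neither the carbanion C8 nor the four-bonded N2 can share its charge with an amino group by resonance. From all this the forecaster inferred one figure for the barrier.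

The bridged geometry should demand a good deal of stretching, and the forecaster expected C1-N2 to be clearly stretched at the saddle point. It expected C1-C8 to be still long there. The forecaster reasoned that the release of energy would pull the saddle point toward the reactant end. It argued that the stretching would pull the other way. The forecaster concluded that the transition state would be central.

Now we turn to the calculation and take things one at a time. The path has a single stage. The bond that breaks comes up on the board with C1-N2 measuring 1.53 Å at the reactant end of the path and then C1-N2 measuring 2.09 Å at the transition state. The forecast of 2.00 Å for C1-N2 came out 0.09 Å too short, which counts as a hit.

Now the new bond, with C1-C8 measuring 1.52 Å at the product end of the path set beside C1-C8 measuring 2.43 Å at the transition state. The forecast of 2.25 Å for C1-C8 came out 0.18 Å too short.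

What about the motion itself? The calculation has a single imaginary frequency of 346i cm-1. Of the stretching of the two forming and breaking bonds in the imaginary mode, C1-N2 makes up 72%. Of the stretching of the two forming and breaking bonds in the imaginary mode, C1-C8 makes up 28%.

Next we want the electrons, and we fix our terms: bond orders are Wiberg bond orders in the IAO basis and charges are IAO charges, at B3LYP-D3(BJ)/def2-SVP. The optimised structure has a bond order of 0.34 for C1-C8 at the transition state and a bond order of 0.40 for C1-N2. C1-C8 has covered 34% of the way to its product bond order, and C1-N2 has covered 56% of the way to its product bond order. The two forming and breaking bonds have made 45% of their change in bond order on average, and we note a synchronicity of 0.76 at the transition state.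

We write the charges in pairs, atom by atom. For the carbanionic end we have C8 with a charge of -0.29 e at the reactant end of the path and C8 with a charge of -0.17 e at the transition state. The migrating carbon has C1 with a charge of 0.02 e at the reactant end of the path and C1 with a charge of 0.02 e at the transition state. The nitrogen has N2 with a charge of 0.04 e at the reactant end of the path and N2 with a charge of -0.12 e at the transition state. The blind forecast that the transition state would be central holds: the saddle point is central.

Last come the energies. Unless something else is named, an energy here is an electronic energy at ωB97M-V/def2-TZVP on geometries from B3LYP-D3(BJ)/def2-SVP in the gas phase, and a barrier is counted from the minimum at the reactant end of the path. The calculation gives the step a reaction energy of -56.5 kcal/mol in electronic energy between the minima at the two ends of the path at ωB97M-V/def2-TZVP//B3LYP-D3(BJ)/def2-SVP in the gas phase. For the climb we write down a barrier in electronic energy above the minimum at the reactant end of the path at ωB97M-V/def2-TZVP//B3LYP-D3(BJ)/def2-SVP in the gas phase that comes to 43.9 kcal/mol. The blind forecast of 28.0 kcal/mol for the barrier in electronic energy above the minimum at the reactant end of the path at ωB97M-V/def2-TZVP//B3LYP-D3(BJ)/def2-SVP in the gas phase came out 15.9 kcal/mol too low.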